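When `C=C/[CH:2]=[N+:9](\C)[CH2-:8]` meets `N#CC[CH:5]=[CH2:3]`, which alkene carbon bonds to which end of the dipole? I start with the atoms. C2 carries the vinyl group, C8 is the plain methylene end, and N9 stands between them with its methyl group. On the alkene, C5 carries the cyanomethyl group and C3 is the terminal methylene. Each end of the dipole takes one alkene carbon, and I count two pairings.

One pairing is `C=C/[CH:2]=[N+:9](\C)[CH2-:8].N#CC[CH:5]=[CH2:3]>>C=C[C@@H:2]1[N:9](C)[CH2:8][C@H:5](CC#N)[CH2:3]1`. There C2-C3 forms and C8-C5 forms. The two substituted carbons, C2 and C5, end up apart. The other pairing is `C=C/[CH:2]=[N+:9](\C)[CH2-:8].N#CC[CH:5]=[CH2:3]>>C=C[C@@H:2]1[N:9](C)[CH2:8][CH2:3][C@@H:5]1CC#N`. There C2-C5 forms and C8-C3 forms. The substituted carbons end up bonded. Either product holds a five-membered ring with N9 in it. Each pairing comes in an endo and an exo form, named by the cyanomethyl group. That makes four paths from one pair of molecules. How far has each new bond come at each transition state? What barrier does each path have from the common zero? Do the two pairings differ, or the two forms?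

A word on convention: the bond orders are of Wiberg's kind, in the IAO basis, at B3LYP-D3(BJ)/def2-SVP. I begin on the apart side of the fork, endo form. The geometry there shows lengths of 2.46 Å for C2-C3 and 2.36 Å for C8-C5 at the transition state of the endo substituted carbons apart path. How far have these two bonds come? C2-C3 has made 23% of its change in bond order, and C8-C5 has made 28% of its change in bond order.

I stay on the apart side and take the exo form. Its optimised structure has lengths of 2.45 Å for C2-C3 and 2.42 Å for C8-C5 at the transition state of the exo substituted carbons apart path. Same question for the bond orders. C2-C3 has made 23% of its change in bond order, and C8-C5 has made 26% of its change in bond order.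

Now I cross the fork to the bonded side, endo form. Here I find lengths of 2.60 Å for C2-C5 and 2.27 Å for C8-C3 at the transition state of the endo substituted carbons bonded path. And the bond orders? C2-C5 has made 21% of its change in bond order, and C8-C3 has made 32% of its change in bond order.

Last comes the exo form of the bonded side. The saddle point has lengths of 2.55 Å for C2-C5 and 2.36 Å for C8-C3 at the transition state of the exo substituted carbons bonded path. And its bond orders? C2-C5 has made 19% of its change in bond order, and C8-C3 has made 27% of its change in bond order.

With all four geometries in hand, I want the heights on one scale. Energies are given in electronic energy at ωB97M-V/def2-TZVP//B3LYP-D3(BJ)/def2-SVP in the gas phase and a barrier is counted from the separated molecules, unless something else is named. On the apart side, the calculation gives a barrier on the endo substituted carbons apart path of -2.0 kcal/mol in electronic energy above the separated molecules at ωB97M-V/def2-TZVP//B3LYP-D3(BJ)/def2-SVP in the gas phase. Its exo partner has a barrier on the exo substituted carbons apart path of -2.5 kcal/mol in electronic energy above the separated molecules at ωB97M-V/def2-TZVP//B3LYP-D3(BJ)/def2-SVP in the gas phase. Across the fork, the computed value is a barrier on the endo substituted carbons bonded path of -3.4 kcal/mol in electronic energy above the separated molecules at ωB97M-V/def2-TZVP//B3LYP-D3(BJ)/def2-SVP in the gas phase. Its exo partner shows a barrier on the exo substituted carbons bonded path of -4.1 kcal/mol in electronic energy above the separated molecules at ωB97M-V/def2-TZVP//B3LYP-D3(BJ)/def2-SVP in the gas phase.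

Do the forms differ on the apart side? The barrier in electronic energy above the separated molecules at ωB97M-V/def2-TZVP//B3LYP-D3(BJ)/def2-SVP in the gas phase on the endo substituted carbons apart path, -2.0 kcal/mol, and that on the exo substituted carbons apart path, -2.5 kcal/mol, are about the same. Does the endo form differ across the fork? The barrier in electronic energy above the separated molecules at ωB97M-V/def2-TZVP//B3LYP-D3(BJ)/def2-SVP in the gas phase on the endo substituted carbons apart path, -2.0 kcal/mol, is higher than that on the endo substituted carbons bonded path, -3.4 kcal/mol. And the exo form? The barrier in electronic energy above the separated molecules at ωB97M-V/def2-TZVP//B3LYP-D3(BJ)/def2-SVP in the gas phase on the exo substituted carbons bonded path, -4.1 kcal/mol, is lower than that on the exo substituted carbons apart path, -2.5 kcal/mol. How wide is the whole set? The calculation puts it at a range of 2.1 kcal/mol between the lowest and the highest value of the barrier in electronic energy above the separated molecules at ωB97M-V/def2-TZVP//B3LYP-D3(BJ)/def2-SVP in the gas phase in the series. Now the two bonded paths, side by side. The barrier in electronic energy above the separated molecules at ωB97M-V/def2-TZVP//B3LYP-D3(BJ)/def2-SVP in the gas phase of the exo substituted carbons bonded path and that of the endo substituted carbons bonded path lie 0.7 kcal/mol apart, which counts as about the same. The exo substituted carbons bonded path and the endo substituted carbons bonded path lie too close to name a winner.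

I return to the geometries, path by path. Which new bond stands shorter on the endo apart path? C8-C5 at the transition state of the endo substituted carbons apart path, 2.36 Å, is shorter than C2-C3, 2.46 Å. And on the exo apart path? C2-C3 at the transition state of the exo substituted carbons apart path, 2.45 Å, and C8-C5, 2.42 Å, are about the same. How do the bond orders compare there? At the transition state of the exo substituted carbons apart path, C8-C5 and C2-C3 are about equally far along. On the bonded side, which new bond stands shorter in the endo form? C8-C3 at the transition state of the endo substituted carbons bonded path, 2.27 Å, is shorter than C2-C5, 2.60 Å. And in the exo form? C8-C3 at the transition state of the exo substituted carbons bonded path, 2.36 Å, is shorter than C2-C5, 2.55 Å. One last question: where on the path do these saddle points stand? The transition state is early in all four paths.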